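Student: Which of all the numbers quoted for this step is the barrier?

Tutor: Start with the ring of atoms in which the bonds change, five of them at the transition state, in the step `c1ccc([N+:2](=[CH2:3])[O-:9])cc1.Fc1ccc([C:7]#[CH:6])cc1>>Fc1ccc([C:7]2=[CH:6][CH2:3][N:2](c3ccccc3)[O:9]2)cc1`. On the left, N2 stands between C3 and O9 and carries a phenyl ring. In the other partner, C6 and C7 are joined by a triple bond, and C7 carries the fluorinated benzene ring. The step drawn here, read from left to right, is a 1,3-dipolar cycloaddition of a nitrone to an alkyne. Two bonds form: C3-C6 and O9-C7. C3-N2 drops to a single bond. C6-C7 is a triple bond on the left and a double bond on the right. The product holds a five-membered ring of three carbons, one nitrogen and one oxygen.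

Now your question. How high is the saddle point between these structures, which kind of energy is being quoted, and from which zero is it counted? Every number below belongs to the same saddle point; the choices around it differ.

For the plain case, here the level is ωB97M-V/def2-TZVP//B3LYP-D3(BJ)/def2-SVP in the gas phase, energies are told in electronic energy and a barrier is measured from the separated molecules, save where something else is named. The calculation arrives at a barrier that comes to 9.1 kcal/mol in electronic energy above the separated molecules at ωB97M-V/def2-TZVP//B3LYP-D3(BJ)/def2-SVP in the gas phase.

What does the zero-point energy do? Next in line comes a barrier that comes to 9.9 kcal/mol in electronic energy with zero-point energy above the separated molecules at ωB97M-V/def2-TZVP//B3LYP-D3(BJ)/def2-SVP in the gas phase.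

And the enthalpy? This kind of energy brings a barrier that comes to 9.7 kcal/mol in enthalpy above the separated molecules at ωB97M-V/def2-TZVP//B3LYP-D3(BJ)/def2-SVP in the gas phase.

The free energy of activation is the difference in Gibbs free energy between the saddle point and the starting state, the quantity that enters the rate of a step. The step shows a barrier that comes to 21.5 kcal/mol in free energy (harmonic, 1 atm) above the separated molecules at ωB97M-V/def2-TZVP//B3LYP-D3(BJ)/def2-SVP in the gas phase.

How are the low modes treated? With Grimme's treatment the step shows a barrier that comes to 23.2 kcal/mol in free energy (low modes after Grimme, 1 atm) above the separated molecules at ωB97M-V/def2-TZVP//B3LYP-D3(BJ)/def2-SVP in the gas phase.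

The standard state comes last. For the harmonic treatment, the molar state gives a barrier that comes to 19.6 kcal/mol in free energy (harmonic, 1 M) above the separated molecules at ωB97M-V/def2-TZVP//B3LYP-D3(BJ)/def2-SVP in the gas phase. For Grimme's treatment it gives a barrier that comes to 21.3 kcal/mol in free energy (low modes after Grimme, 1 M) above the separated molecules at ωB97M-V/def2-TZVP//B3LYP-D3(BJ)/def2-SVP in the gas phase.

From where is all this counted? Up to here, from the separated molecules. The two partners also form a complex, and that minimum is a second zero. Counted from it, the saddle point stands at a barrier that comes to 14.5 kcal/mol in electronic energy above the complex of the two partners at ωB97M-V/def2-TZVP//B3LYP-D3(BJ)/def2-SVP in the gas phase. With Grimme's treatment of the low modes, the same zero gives a barrier that comes to 16.3 kcal/mol in free energy (low modes after Grimme, 1 atm) above the complex of the two partners at ωB97M-V/def2-TZVP//B3LYP-D3(BJ)/def2-SVP in the gas phase.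

How far apart do the two zeros lie? Here we change to the level of the geometries. Counted from the complex of the two partners the barrier in electronic energy at B3LYP-D3(BJ)/def2-SVP in the gas phase is 7.6 kcal/mol higher than counted from the separated molecules. Keep basis-set superposition in mind: with a double-zeta basis, partners that sit close use each other's basis functions, so the complex and the saddle point both come out a few kcal/mol too low relative to the separated molecules.

Where does the step lead? The step has a reaction energy that comes to -47.9 kcal/mol in electronic energy between the minima at the two ends of the path at B3LYP-D3(BJ)/def2-SVP in the gas phase. It also has a reaction energy that comes to -49.4 kcal/mol in electronic energy between the minima at the two ends of the path at ωB97M-V/def2-TZVP//B3LYP-D3(BJ)/def2-SVP in the gas phase.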